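From `[BH3-:5][NH3+:9].COC(OC)[CH:4]=[O:8]>>[BH2:5][NH2:9].COC(OC)[CH2:4][OH:8]`, the bonds to make are H9-O8 and H5-C4, and the bonds to break are H9-N9 and B5-H5. As drawn, from left to right, this step is a transfer of two hydrogens from an amine borane to a carbonyl group.

Left-hand partner first: `[BH3-:5][NH3+:9]`. This molecule has just two heavy atoms, B5 and N9, joined by one bond, and each carries three hydrogens. H5 is one of the three on B5, and H9 is one of the three on N9. As drawn, B5 has a formal negative charge and N9 a formal positive charge.

The other partner, `COC([CH:4]=[O:8])OC`, is an aldehyde. C4 carries a double bond to O8, a hydrogen of its own, and one neighbouring carbon. That neighbour is an acetal carbon with two methoxy groups and one hydrogen, and it takes part in none of the bond changes. O8 is bonded to C4 alone.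

H5 goes from boron to carbon, and H9 goes from nitrogen to oxygen. The two hydrogens come from neighbouring atoms of one molecule and end up on neighbouring atoms of the other. C4-O8 drops to a single bond.

What is new in `COC([CH2:4][OH:8])OC` is a primary alcohol: C4 now bears two hydrogens, and O8 bears the former H9. In `[BH2:5][NH2:9]`, B5 and N9 are still bonded to each other, each now bears two hydrogens, and neither has a formal charge as drawn.

Gas phase, electronic energies, barriers from the complex of the two partners; the geometries come from B3LYP-D3(BJ)/def2-SVP. The barriers here count from the complex to which the two molecules first bind: at B3LYP-D3(BJ)/def2-SVP it lies 15.1 kcal/mol below them, and from them the barrier would read -6.8 kcal/mol, a negative number. Keep basis-set superposition in mind: with a double-zeta basis, partners that sit close use each other's basis functions, so the complex and the saddle point both come out a few kcal/mol too low relative to the separated molecules. This step's barrier is 8.3 kcal/mol at B3LYP-D3(BJ)/def2-SVP and 9.9 kcal/mol at B3LYP-D3(BJ)/def2-TZVP: it moves by +1.6 kcal/mol. Eight of ten of the 155 steps of its class computed alike show a move between +0.7 kcal/mol and +1.9 kcal/mol, with a median of +1.4 kcal/mol: this step lies inside that span. A next step of this class computed alike: its barrier at B3LYP-D3(BJ)/def2-SVP plus the class's median, give or take 0.7 kcal/mol, is what to expect at B3LYP-D3(BJ)/def2-TZVP: it held in eight of ten or more of these steps. For this step too the sum came within the allowance: 9.7 kcal/mol, 0.2 kcal/mol from its barrier at B3LYP-D3(BJ)/def2-TZVP; with nothing added the two barriers lie 1.6 kcal/mol apart; this step is itself among the 155 steps counted.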